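What the forecaster could see was the drawn reaction and the list of bonds that change; what it could not see was any number from the calculation. The step on the page is `C[O:9][CH2:8][C@H:4](C#N)[CH3:5]>>C[O:9][CH3:5].N#C[CH:4]=[CH2:8]`. C8 carries O9, and O9 also holds a methyl group that takes no part in the change. C4 carries the cyano group and the methyl carbon C5, and C4 is joined to C8. On the way to the two products, the O9-C5 bond forms, the C4-C5 bond breaks, the O9-C8 bond breaks, and C8-C4 rises to a double bond.

The forecaster judged this a concerted shift of C5 across a ring of four atoms. It reasoned that no hydrogen was there to do the easy part. The forecaster pictured C5 passing between C4 and O9 while partly bonded to both through a poorly oriented orbital. It thought such a shift electronically disfavoured and expected a hard climb. The cyano group on C4 should ease the loss of C4-C5 somewhat by conjugating with the forming double bond. The forecaster judged that help mild against the cost of the shift. A strong carbon-carbon single bond and a carbon-oxygen bond would be lost and only a pi bond and a new carbon-oxygen bond gained, so the step should cost energy. The forecaster concluded that the transition state would be late. It expected both partial bonds to O9 to be stretched to roughly one long length.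

Now to the calculation, and to energies: unless something else is named, an energy here is an electronic energy at ωB97M-V/def2-TZVP on geometries from B3LYP-D3(BJ)/def2-SVP in the gas phase, and a barrier is counted from the minimum at the reactant end of the path. In the calculation, the barrier in electronic energy above the minimum at the reactant end of the path in the gas phase, always with the saddle point and the minima on both sides as optimised at B3LYP-D3(BJ)/def2-SVP, comes to 90.7 kcal/mol at B3LYP-D3(BJ)/def2-SVP, 98.0 kcal/mol at M06-2X/def2-TZVP and 97.0 kcal/mol at ωB97M-V/def2-TZVP. The blind forecast of 76.0 kcal/mol for the barrier in electronic energy above the minimum at the reactant end of the path at ωB97M-V/def2-TZVP//B3LYP-D3(BJ)/def2-SVP in the gas phase was 21.0 kcal/mol too low. For the step as a whole, the computed figure is a 26.6 kcal/mol reaction energy in electronic energy between the minima at the two ends of the path at ωB97M-V/def2-TZVP//B3LYP-D3(BJ)/def2-SVP in the gas phase.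

The saddle point itself has a single imaginary frequency of 516i cm-1. Take the bond that C5 makes to the oxygen. The finished ether has an O9-C5 distance of 1.40 Å at the product end of the path, and the saddle point has an O9-C5 distance of 1.95 Å at the transition state. The forecast of 2.05 Å for O9-C5 was 0.10 Å too long, which counts as a hit. The bond that O9 gives up starts with an O9-C8 distance of 1.40 Å at the reactant end of the path and then shows an O9-C8 distance of 1.50 Å at the transition state. The forecast of 2.00 Å for O9-C8 was 0.50 Å too long. The carbon-carbon bond that C5 abandons has a C4-C5 distance of 1.54 Å at the reactant end of the path and then a C4-C5 distance of 2.51 Å at the transition state.

Lengths alone leave open how far each bond has come, and for that, the charges are IAO charges and the bond orders are of Wiberg's kind, in the IAO basis, at B3LYP-D3(BJ)/def2-SVP. The optimised saddle point has an O9-C5 bond order of 0.41 at the transition state, a C4-C5 bond order of 0.39 and an O9-C8 bond order of 0.80. For the double bond in the making there is a C8-C4 bond order of 1.13. On the migrating carbon the calculation has a charge of -0.38 e on C5 at the reactant end of the path and then a charge of -0.24 e on C5 at the transition state. The carbon it leaves carries a charge of -0.12 e on C4 at the reactant end of the path and then a charge of -0.34 e on C4 at the transition state.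

Put as progress, O9-C5 has made 41% of its change in bond order. Next, C4-C5 has made 61% of its change in bond order. For the oxygen's old bond, O9-C8 has made 18% of its change in bond order. At the transition state, C4-C5 is further along than O9-C8, and at the transition state, O9-C5 is less advanced than C4-C5. In the motion across the saddle point, of the stretching of the three forming and breaking bonds in the imaginary mode, O9-C5 makes up 63%. On average the three forming and breaking bonds stand at 40% of their change in bond order at the transition state, with a synchronicity of 0.73 at the transition state. On the position of the saddle point along the path, the blind forecast that the transition state would be late does not hold: this is a central transition state.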